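`FC(F)(F)[C:2](=[CH2:8])[CH2:7][N:1]=[N+:4]=[N-:3]`

The bond to be made is N3-C8 and the bond to be broken is N1-C7, in this reaction: `FC(F)(F)[C:2](=[CH2:8])[CH2:7][N:1]=[N+:4]=[N-:3]>>FC(F)(F)[C:2]([CH2:8][N:3]=[N+:4]=[N-:1])=[CH2:7]`.

The step drawn here, read from left to right, is a [3,3]-sigmatropic shift of an allylic azide (Winstein rearrangement). The molecules on the two sides of this step are the same, though atoms have changed places: the step is degenerate.

What do you have on the left? A chain of three carbons, C7, C2 and C8, with a double bond between C2 and C8 and a single bond between C7 and C2. C7 and C8 each carry two hydrogens, and C2 carries the trifluoromethyl group. That group stands on the central carbon, one bond from each of the two carbons that change their partner at nitrogen. The azide group is bonded to C7 through N1; N4, in the middle of it, has the formal positive charge, and the terminal N3 has the formal negative charge. What has to happen at the carbons? C2-C8 drops to a single bond and C7-C2 rises to a double bond. And at the nitrogens? In the product, the terminal atom is N1, and the formal negative charge stands there.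

Nothing was optimised in a solvent model: the gas-phase geometries are kept, and the energy in such a model is computed on them as they are; every barrier is taken from the reactant at its lowest located minimum; every barrier here is an electronic energy at B3LYP-D3(BJ)/def2-SVP. In the gas phase this step's barrier is 26.8 kcal/mol; in a conductor-like polarizable continuum model of acetonitrile it is 24.8 kcal/mol: a change of -2.0 kcal/mol. Taking the 140 counted steps of the class together, the barrier shifts by a median of -1.7 kcal/mol, in eight of ten steps by -2.6 kcal/mol to -0.7 kcal/mol; this step belongs to those counted and lies within that span. Turning to a further step of this class, take 1.7 kcal/mol off the value in the gas phase, and the result estimates that step's barrier in the conductor-like model of acetonitrile; that estimate has a margin of 1.0 kcal/mol, the farthest that the span runs from its median; the margin is on the shift alone, not on how true the continuum model is; more than half of the median shift is margin here (1.0 kcal/mol of 1.7 kcal/mol): the direction carries to a further step, the size much less so. This step's barrier by the rule is 26.8 kcal/mol less 1.7 kcal/mol, which is 25.1 kcal/mol, and the calculation in the conductor-like model of acetonitrile has 24.8 kcal/mol, a distance of 0.3 kcal/mol, inside the margin; with nothing taken off the gap would be 2.0 kcal/mol.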